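`C[O-:8].C[S@+:4](Cc1ccc([N+](=O)[O-])cc1)[CH3:9]`

Two bonds are at stake on this board: O8-C9 forms and C9-S4 breaks. Let us write the reaction up as drawn, with those atoms labelled: `C[O-:8].C[S@+:4](Cc1ccc([N+](=O)[O-])cc1)[CH3:9]>>C[O:8][CH3:9].C[S:4]Cc1ccc([N+](=O)[O-])cc1`. As drawn, from left to right, this step is a bimolecular nucleophilic substitution at an onium salt by an anion.

Now we read the left side slowly. One partner is an anion with its negative charge on O8, and O8 carries a single methyl group. The other is a cation with its positive charge on S4, and S4 carries three carbon groups: the methyl carbon C9, a second methyl group, and a methylene that joins S4 to a benzene ring. That six-membered ring bears a nitro group opposite the methylene.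

Now the right side. On the right C9 is bonded to O8, in a neutral ether with two methyl groups on that oxygen. S4 keeps the other two carbon groups, which gives a neutral thioether that still holds the nitro-bearing ring. One negative and one positive formal charge stand on the left of the arrow, and neither product carries a net formal charge.

Before we put any energy on the board, we fix what it means: what follows is electronic energy at B3LYP-D3(BJ)/ma-def2-SVP (with p functions on hydrogen) in a conductor-like polarizable continuum model of acetonitrile, with each barrier counted from the complex of the two partners, wherever nothing else is named; the geometries were optimised in that medium too. For the bonds, bond orders are Wiberg bond orders in the IAO basis. The path runs in one stage.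

We put a finger on C9 and read its two contacts, to O8 and to S4: in the calculation, at 3% of the stretch of the path in which the bonds change, the electronic energy at B3LYP-D3(BJ)/ma-def2-SVP (with p functions on hydrogen) in a conductor-like polarizable continuum model of acetonitrile is 10.0 kcal/mol above the complex of the two partners, with O8-C9 at 2.49 Å (bond order 0.07), C9-S4 at 1.86 Å (0.91).

Where does the transition state lie? The transition state lies at 33% of the stretch of the path in which the bonds change. How high does it stand? The climb to it comes out as a 14.3 kcal/mol barrier in electronic energy above the complex of the two partners at B3LYP-D3(BJ)/ma-def2-SVP (with p functions on hydrogen) in a conductor-like polarizable continuum model of acetonitrile. Beside it stands a 19.0 kcal/mol barrier in electronic energy above the complex of the two partners at ωB97M-V/def2-TZVP//B3LYP-D3(BJ)/ma-def2-SVP (with p functions on hydrogen) in a conductor-like polarizable continuum model of acetonitrile. How far have the bond changes come by then? Judged by how far the bond changes have come at the transition state, 32% on average (under 40% early, over 60% late), the transition state is early; the per cent of the stretch says where it lies on the way, which is another measure.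

We return to C9 and read the same two contacts again, O8-C9 and C9-S4: on the computed path, at 95% of the stretch of the path in which the bonds change, the electronic energy at B3LYP-D3(BJ)/ma-def2-SVP (with p functions on hydrogen) in a conductor-like polarizable continuum model of acetonitrile is 23.3 kcal/mol below the complex of the two partners, with O8-C9 at 1.52 Å (bond order 0.89), C9-S4 at 2.67 Å (0.06). From the point at 95% of that stretch the energy has 13.4 kcal/mol yet to fall to the minimum at the product end of the path. The calculation gives a -36.7 kcal/mol reaction energy in electronic energy between the minima at the two ends of the path at B3LYP-D3(BJ)/ma-def2-SVP (with p functions on hydrogen) in a conductor-like polarizable continuum model of acetonitrile.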